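Notes to self on `NC(=O)[NH:3][CH:4]=O>>[H][H].NC(=O)[N:3]=[C:4]=O`. Read the drawing before anything else. In the reactant `NC(=O)[NH:3][CH:4]=O`, N3 carries H3 and sits between two carbonyl carbons. One of them belongs to the carbamoyl group with its terminal amino group. The other is the formyl carbon C4, which bears H4 and a doubly bonded oxygen. What must change: N3-H3 breaks, C4-H4 breaks, and H3-H4 forms, which gives `[H][H]`. What remains is `NC(=O)[N:3]=[C:4]=O`, where N3-C4 rises to a double bond. The reacting atoms N3, C4, H4 and H3 form a ring of four atoms at the transition state.

What would one guess from the drawing alone? The forecaster reasoned that a four-centre loss of hydrogen should be costly. It thought the carbamoyl group on N3 would make H3 more acidic and would conjugate with the developing cumulated unit, which it expected to take something off the barrier. It also assumed an internal contact between the amino group and the formyl oxygen that would stabilise the reactant. For the geometry, the forecaster pictured H3 as protic and strongly stretched away from N3, and it expected the two hydrogens to stand clearly further apart than in the finished hydrogen molecule. The forecaster inferred bond orders from those distances with an exponential relation, and it concluded that N3-H3 would be further along than H3-H4 at the saddle point.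

The saddle point and the energies at ωB97X-D3/def2-TZVP are those of the data set of Grambow, Pattanaik and Green: electronic energies with zero-point energy in the gas phase, each side as the set optimised it, the molecules of a side together as one complex. The set checked that the motion of the imaginary mode fits the bonds that change and reports no path followed down from the saddle point. Bond orders (Wiberg, IAO basis) and IAO charges are ours, at B3LYP-D3(BJ)/def2-SVP on the set's geometries, as is any energy named at that level.

How long are the three bonds at the saddle point? The optimised structure has lengths of 0.99 Å for H3-H4 and 1.46 Å for C4-H4 and 1.36 Å for N3-H3 at the transition state. For reference on the two breaking bonds, there is N3-H3 at 1.01 Å in the reactant and C4-H4 at 1.10 Å. The new bond has H3-H4 at 0.75 Å in the products' complex. On the nitrogen side: the blind forecast of 1.38 Å for N3-H3 at the transition state came out 0.02 Å too long, which counts as a hit. The forecast of 0.98 Å for H3-H4 came out 0.01 Å too short, which counts as a hit.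

How far has each bond come? By bond order, N3-H3 has made 61% of its change in bond order, and C4-H4 has made 56% of its change in bond order. For the new bond, H3-H4 has made 32% of its change in bond order. Breaking against forming: the forecast that N3-H3 would be further along than H3-H4 at the transition state holds: at the transition state, N3-H3 is further along than H3-H4; by the shares of their change, 61% for N3-H3 and 32% for H3-H4. The carbon side reads alike: at the transition state, C4-H4 is further along than H3-H4. The bond inside the ring that stays shows an N3-C4 bond order of 1.42 at the transition state. Where does the saddle point sit overall? On average the three forming and breaking bonds stand at 50% of their change in bond order, and the transition state is central.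

What happens to the charge on the two hydrogens? H4 has a charge of 0.13 e on H4 in the reactant and a charge of -0.08 e on H4 at the transition state. H3 has a charge of 0.27 e on H3 in the reactant and a charge of 0.25 e on H3 at the transition state.

Now the energies. The calculation finds a barrier of 80.5 kcal/mol above the reactant. As for the height: the blind forecast of 77.0 kcal/mol for the barrier came out 3.5 kcal/mol too low. Comparing the two sides gives a reaction energy of 18.9 kcal/mol. The way back has a reverse barrier of 61.7 kcal/mol above the products' complex.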